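Notes to self on this one. The forecaster could see the structures, the bonds that change, the level and the medium, and it saw no number of the calculation. This is the reaction it had in front of it: `n1c(C2CC[N:4](CCN3CCCCC3)CC2)c2ccc(F)cc2o1.C=C[CH2:1][Br:9]>>C=C[CH2:1][N@+:4]1(CCN2CCCCC2)CC[C@H](c2noc3cc(F)ccc32)CC1.[Br-:9]`. As drawn, the step is a halide displacement at carbon by a tertiary amine.

Reading the drawing: the substrate has two saturated six-membered rings, each with one nitrogen. N4 belongs to the ring that carries the fluorinated bicycle on the carbon opposite, and a two-carbon chain ties N4 to the second ring nitrogen. C1 is the methylene carbon of the allyl bromide, bonded to the vinyl group and to Br9. N4-C1 forms and C1-Br9 breaks. In the product N4 carries four carbons and a formal positive charge, and Br9 is a bromide ion.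

The forecaster reasoned that the growing charge separation would be paid for largely through attraction within the forming ion pair. It reasoned that bromide would be a good leaving group with a weak bond to carbon. It thought the vinyl group would help through overlap with the reacting orbital, and it expected the fairly basic nitrogen to help as well. The forecaster assumed that the groups on N4 would cost something, but it judged that penalty small for an unhindered primary carbon. The forecaster judged that these effects would give one figure for the barrier. It expected a strongly stretched carbon-bromine bond, since bromide should carry much of the negative charge. It expected the forming N4-C1 bond to stay well above its final length, and it reasoned that this nitrogen could not approach as closely as a small amine.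

Now the calculation. The energies and structures stem from a neural network potential named OrbMol v2. The measure is gas-phase electronic energy, from the separate molecules, unless said otherwise.

The climb comes out as a barrier of 18.5 kcal/mol. The blind forecast of 14.0 kcal/mol for the barrier lies 4.5 kcal/mol under the calculated value. A single initial conformer lies behind the barrier.

Next, the shape of the saddle point. Across the three reacting atoms the computed structure shows N4-C1-Br9 at 160° at the saddle. GFN2-xTB provided both the charges and the Wiberg bond orders. The two changing bonds carry an N4-C1 bond order of 0.35 at the saddle point and a C1-Br9 bond order of 0.44.

Now N4-C1. In the product this pair of atoms shows N4-C1 at 1.53 Å at the product end of the path. The saddle point has N4-C1 of length 1.99 Å at the transition state. The guess of 2.10 Å for N4-C1 is 0.11 Å longer than the calculated value.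

C1-Br9 is the other length to read. The reactant side gives C1-Br9 of length 1.96 Å at the start of the path, and the computed saddle point gives a C1-Br9 separation of 2.57 Å in the transition state. The forecast of 2.50 Å for C1-Br9 is 0.07 Å shorter than the calculated value. The potential imitates ωB97M-V with def2-TZVPD.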